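`C[C@@H:1]1[CH:2]=[C:5](c2cccc(F)c2)[CH2:6][S:4]1(=O)=O`

Two bonds have to break, C1-S4 and C6-S4, and no new pair of atoms has to be joined, in `C[C@@H:1]1[CH:2]=[C:5](c2cccc(F)c2)[CH2:6][S:4]1(=O)=O>>C/[CH:1]=[CH:2]/[C:5](c1cccc(F)c1)=[CH2:6].O=[S:4]=O`. As drawn, from left to right, this step is a cheletropic loss of sulfur dioxide from a 3-sulfolene to a diene.

The reactant `C[C@@H:1]1[CH:2]=[C:5](c2cccc(F)c2)[CH2:6][S:4]1(=O)=O` is a five-membered ring closed through S4, which carries two oxygens and is bonded to C1 and C6. C1 is a stereocentre, drawn with one defined configuration, and bears a methyl group and a hydrogen. C6 is a methylene group between S4 and C5. C2 bears one hydrogen and is double-bonded to C5, and C5 carries a meta-fluorophenyl group. With both bonds to S4 broken, C1-C2 rises to a double bond, C5-C6 rises to a double bond, and C2-C5 drops to a single bond. The organic product is the diene `[CH2:6]=[C:5](/[CH:2]=[CH:1]/C)c1cccc(F)c1`, whose four-carbon chain runs C1, C2, C5, C6 and ends in a terminal methylene at C6. Its C1-C2 double bond is drawn trans, with the methyl group on C1 opposite C5, and C1 is no stereocentre in this structure. S4 ends up in the second product, `O=S=O`, bonded to its two oxygens and to no carbon.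

A solvent model enters by single points alone, on the geometries optimised in the gas phase; every barrier here is an electronic energy at B3LYP-D3(BJ)/def2-SVP; every barrier is taken from the reactant at its lowest located minimum. For this step the calculation gives a barrier of 19.4 kcal/mol in the gas phase and of 19.8 kcal/mol in a conductor-like polarizable continuum model of toluene: the change of medium shifts the barrier by +0.4 kcal/mol. Across the 494 steps counted in this class, eight of ten shifts lie from +0.1 kcal/mol to +1.2 kcal/mol, around a median of +0.7 kcal/mol; this step, itself counted, lies within that span. For a further step that belongs to this class, add 0.7 kcal/mol to its barrier in the gas phase to estimate the one in the conductor-like model of toluene, plus or minus 0.6 kcal/mol, the span's greatest distance from the median; the margin is as wide as the shift scatters in the class and says nothing of a model's accuracy; at 0.6 kcal/mol the margin is over half of the median's 0.7 kcal/mol: the rule says which way the barrier shifts rather than how far. For the step at hand, 19.4 kcal/mol plus 0.7 kcal/mol gives 20.1 kcal/mol; the calculation in the conductor-like model of toluene gives 19.8 kcal/mol, and that leaves 0.3 kcal/mol, inside the margin; had nothing been added, 0.4 kcal/mol would lie between the two. With the geometries unchanged, a better level, ωB97M-V/def2-TZVP, gives this step a gas-phase barrier of 32.3 kcal/mol.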